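I start with what is drawn. The reactant is `[O-][C@H:9]([CH2:6][CH:2]=[CH2:7])[CH:4]=[CH2:1]`. C9 carries the negatively charged oxygen. C9 also carries two carbon arms. One arm is the vinyl group, C4 and C1. The other arm is the allyl group: the methylene C6, then C2, then the terminal C7. I count six carbons from C1 to C7 by way of C9, with an alkene at each end.

The product is `[O-]/[CH:9]=[CH:4]\[CH2:1][CH2:7][CH:2]=[CH2:6]`. I compare the two drawings bond by bond. C7-C1 forms. C6-C9 breaks. C9-C4 rises to a double bond. C2-C6 rises to a double bond. C4-C1 drops to a single bond. C7-C2 drops to a single bond. Six bonds change in the same step. The oxygen stays on C9, and in the product C9 is part of an alkene, so the oxygen now stands on a double-bonded carbon.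

At the saddle point the reacting atoms form a ring of six atoms, and its shape is a chair.

Now I need energies, and I fix the convention once: barriers are counted from the reactant at its lowest located minimum; unless something else is named they are given in electronic energy, in the gas phase, at B3LYP-D3(BJ)/def2-SVP. The geometries of the saddle point and of the minima on both sides were optimised at that level too.

How high is the barrier there? The calculation gives a 6.8 kcal/mol barrier in electronic energy above the reactant at its lowest located minimum at B3LYP-D3(BJ)/def2-SVP in the gas phase. Where does the product lie? The calculation gives a reaction energy of -22.2 kcal/mol in electronic energy between the separate, relaxed molecules of the two sides at B3LYP-D3(BJ)/def2-SVP in the gas phase.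

How much does the barrier move when only the level changes? I keep the functional and change the basis set. The calculation gives a 7.8 kcal/mol barrier in electronic energy above the reactant at its lowest located minimum at B3LYP-D3(BJ)/6-31G(d)//B3LYP-D3(BJ)/def2-SVP in the gas phase. Against the geometry's own level, going from B3LYP-D3(BJ)/def2-SVP to B3LYP-D3(BJ)/6-31G(d)//B3LYP-D3(BJ)/def2-SVP, in electronic energy in the gas phase, raises the barrier, counted from the reactant at its lowest located minimum, by 1.1 kcal/mol. Next basis set: the calculation gives a 6.6 kcal/mol barrier in electronic energy above the reactant at its lowest located minimum at B3LYP-D3(BJ)/def2-TZVP//B3LYP-D3(BJ)/def2-SVP in the gas phase. Here going from B3LYP-D3(BJ)/def2-SVP to B3LYP-D3(BJ)/def2-TZVP//B3LYP-D3(BJ)/def2-SVP, in electronic energy in the gas phase, moves the barrier, counted from the reactant at its lowest located minimum, by 0.2 kcal/mol, which counts as about the same.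

Now the next functional, with the same two basis sets in turn. The calculation gives a 12.2 kcal/mol barrier in electronic energy above the reactant at its lowest located minimum at M06-2X/6-31G(d)//B3LYP-D3(BJ)/def2-SVP in the gas phase. In this case going from B3LYP-D3(BJ)/def2-SVP to M06-2X/6-31G(d)//B3LYP-D3(BJ)/def2-SVP, in electronic energy in the gas phase, raises the barrier, counted from the reactant at its lowest located minimum, by 5.5 kcal/mol. With the other basis set the calculation gives an 11.3 kcal/mol barrier in electronic energy above the reactant at its lowest located minimum at M06-2X/def2-TZVP//B3LYP-D3(BJ)/def2-SVP in the gas phase. Here going from B3LYP-D3(BJ)/def2-SVP to M06-2X/def2-TZVP//B3LYP-D3(BJ)/def2-SVP, in electronic energy in the gas phase, raises the barrier, counted from the reactant at its lowest located minimum, by 4.6 kcal/mol. And the reaction energy with this functional? The calculation gives a reaction energy of -19.9 kcal/mol in electronic energy between the separate, relaxed molecules of the two sides at M06-2X/def2-TZVP//B3LYP-D3(BJ)/def2-SVP in the gas phase.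

One functional is left. The calculation gives a 12.6 kcal/mol barrier in electronic energy above the reactant at its lowest located minimum at ωB97M-V/def2-SVP//B3LYP-D3(BJ)/def2-SVP in the gas phase. For this one, going from B3LYP-D3(BJ)/def2-SVP to ωB97M-V/def2-SVP//B3LYP-D3(BJ)/def2-SVP, in electronic energy in the gas phase, raises the barrier, counted from the reactant at its lowest located minimum, by 5.8 kcal/mol. For the product side the calculation gives a reaction energy of -22.1 kcal/mol in electronic energy between the separate, relaxed molecules of the two sides at ωB97M-V/def2-SVP//B3LYP-D3(BJ)/def2-SVP in the gas phase.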